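`C1CCC([C@@H:9]([C:3]#[CH:5])[O:7][CH:6]=[CH2:4])C1`

Six atoms carry every change in this step: C9, C3, C5, C4, C6 and O7, and at the saddle point they form a ring of six atoms. The reactant `C1CCC([C@@H:9]([C:3]#[CH:5])[O:7][CH:6]=[CH2:4])C1` holds them as an open chain. C9 bears the cyclopentyl group, the ethynyl group C3-C5 and the ether oxygen O7. O7 is in turn bonded to C6 of the vinyl group, whose end is the methylene carbon C4. The two chain ends, C4 and C5, are unbonded in the reactant. In the product `C1CCC([CH:9]=[C:3]=[CH:5][CH2:4][CH:6]=[O:7])C1` they are joined.

Reading the two drawings against each other gives the list of events. C4-C5 forms and O7-C9 breaks. C6-O7 rises to a double bond, which makes the aldehyde. C9-C3 rises to a double bond, while the triple bond C3-C5 becomes a double bond, which makes the allene. C4-C6 drops to a single bond. The cyclopentyl ring takes no part in any of this.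

The saddle point and the minima on both sides were optimised at B3LYP-D3(BJ)/def2-SVP; every other level enters as a single point on those structures. How high is the barrier, and what does the step release? How far does the answer depend on the level that is named with it?

As a convention, energies are given in electronic energy at B3LYP-D3(BJ)/def2-SVP in the gas phase, unless something else is named, and a barrier is counted from the reactant at its lowest located minimum. At the geometry's own level the calculation finds a barrier of 27.2 kcal/mol in electronic energy above the reactant at its lowest located minimum at B3LYP-D3(BJ)/def2-SVP in the gas phase. The step ends with a -21.6 kcal/mol reaction energy in electronic energy between the separate, relaxed molecules of the two sides at B3LYP-D3(BJ)/def2-SVP in the gas phase.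

Next comes the other level that shares this exchange-correlation method. It yields a barrier of 24.7 kcal/mol in electronic energy above the reactant at its lowest located minimum at B3LYP-D3(BJ)/6-31G(d)//B3LYP-D3(BJ)/def2-SVP in the gas phase. As for the shift, set against B3LYP-D3(BJ)/def2-SVP, B3LYP-D3(BJ)/6-31G(d)//B3LYP-D3(BJ)/def2-SVP lowers the barrier, counted from the reactant at its lowest located minimum, by 2.5 kcal/mol, both in electronic energy in the gas phase. The accompanying value is a -23.7 kcal/mol reaction energy in electronic energy between the separate, relaxed molecules of the two sides at B3LYP-D3(BJ)/6-31G(d)//B3LYP-D3(BJ)/def2-SVP in the gas phase.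

The third level in the series returns a barrier of 27.1 kcal/mol in electronic energy above the reactant at its lowest located minimum at PBE0-D3(BJ)/def2-TZVP//B3LYP-D3(BJ)/def2-SVP in the gas phase. Here, set against B3LYP-D3(BJ)/def2-SVP, PBE0-D3(BJ)/def2-TZVP//B3LYP-D3(BJ)/def2-SVP moves the barrier, counted from the reactant at its lowest located minimum, by 0.1 kcal/mol, which counts as about the same, both in electronic energy in the gas phase. Its single points give a -23.6 kcal/mol reaction energy in electronic energy between the separate, relaxed molecules of the two sides at PBE0-D3(BJ)/def2-TZVP//B3LYP-D3(BJ)/def2-SVP in the gas phase.

The remaining level assigns the step a barrier of 32.3 kcal/mol in electronic energy above the reactant at its lowest located minimum at M06-2X/6-311+G(d,p)//B3LYP-D3(BJ)/def2-SVP in the gas phase. Beside it stands a -17.7 kcal/mol reaction energy in electronic energy between the separate, relaxed molecules of the two sides at M06-2X/6-311+G(d,p)//B3LYP-D3(BJ)/def2-SVP in the gas phase. For this saddle point, set against B3LYP-D3(BJ)/def2-SVP, M06-2X/6-311+G(d,p)//B3LYP-D3(BJ)/def2-SVP raises the barrier, counted from the reactant at its lowest located minimum, by 5.1 kcal/mol, both in electronic energy in the gas phase.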